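Start with the drawing: `c1ccc(/[C:2]([CH:6]=[CH2:4])=[CH:8]/[CH3:3])cc1>>c1ccc(/[C:2](=[CH:6]/[CH3:4])[CH:8]=[CH2:3])cc1`. The phenyl ring stands on C2, and C2 is bonded to both C8 and C6. On the left side, the methyl carbon C3 carries H3 and sits on C8, while the end methylene carbon C4 sits on C6. The phenyl ring is attached to neither C3 nor C4. H3-C3 breaks and H3-C4 forms. C3-C8 and C2-C6 rise to double bonds, while C8-C2 and C6-C4 drop to single bonds. As drawn, from left to right, this step is a [1,5]-sigmatropic hydrogen shift. The molecules on the two sides of this step are the same, though atoms have changed places: the step is degenerate.

A chemist looking only at these structures would ask what the hydrogen has to pay for its trip. The forecaster reasoned that the chain would have to fold until its two ends come close. It thought that bending the chain and partly losing pi bonding at the saddle point would set the barrier. It expected the phenyl ring to change that barrier only slightly, since the ring touches neither end. The forecaster assumed that the lowest minimum would be an extended form, so that the cost of folding would count in the barrier. It reasoned that the same compound would stand on both sides with the two ends swapped. The forecaster concluded that the two sides should be level in energy.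

Now to the height of the climb. The setting, unless another is named: electronic energy, ωB97M-V/def2-TZVP//B3LYP-D3(BJ)/def2-SVP, the gas phase, with a barrier measured from the reactant at its lowest located minimum. For this step the calculation finds a barrier that comes to 38.6 kcal/mol above the reactant at its lowest located minimum, in electronic energy at ωB97M-V/def2-TZVP//B3LYP-D3(BJ)/def2-SVP in the gas phase. The blind forecast of 39.0 kcal/mol for the barrier in electronic energy above the reactant at its lowest located minimum at ωB97M-V/def2-TZVP//B3LYP-D3(BJ)/def2-SVP in the gas phase came out 0.4 kcal/mol too high, which counts as a hit.

Other levels can be tried on the same structures. With the saddle point and the minima on both sides kept as optimised at B3LYP-D3(BJ)/def2-SVP, the barrier in electronic energy above the reactant at its lowest located minimum in the gas phase comes to 34.9 kcal/mol at B3LYP-D3(BJ)/def2-SVP, 36.8 kcal/mol at B3LYP/6-31G(d), 36.3 kcal/mol at B3LYP-D3(BJ)/def2-TZVP, 36.9 kcal/mol at ωB97X-D/def2-SVP and 38.6 kcal/mol at ωB97M-V/def2-TZVP. Taking the comparisons one at a time, from B3LYP-D3(BJ)/def2-SVP to B3LYP-D3(BJ)/def2-TZVP//B3LYP-D3(BJ)/def2-SVP the barrier, counted from the reactant at its lowest located minimum, rises by 1.4 kcal/mol; both barriers are in electronic energy in the gas phase. Next, from B3LYP-D3(BJ)/def2-SVP to B3LYP/6-31G(d)//B3LYP-D3(BJ)/def2-SVP the barrier, counted from the reactant at its lowest located minimum, rises by 1.9 kcal/mol; both barriers are in electronic energy in the gas phase. And from B3LYP-D3(BJ)/def2-SVP to ωB97X-D/def2-SVP//B3LYP-D3(BJ)/def2-SVP the barrier, counted from the reactant at its lowest located minimum, rises by 2.0 kcal/mol; both barriers are in electronic energy in the gas phase.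

Where does the step lead? It ends at a reaction energy of 0.0 kcal/mol between the reactant and the product, each at its lowest located minimum, in electronic energy at ωB97M-V/def2-TZVP//B3LYP-D3(BJ)/def2-SVP in the gas phase. The blind forecast of 0.0 kcal/mol for the reaction energy in electronic energy between the reactant and the product, each at its lowest located minimum at ωB97M-V/def2-TZVP//B3LYP-D3(BJ)/def2-SVP in the gas phase came out exactly right, which counts as a hit. The path itself shows a reaction energy of -1.5 kcal/mol between the minima at the two ends of the path, in electronic energy at ωB97M-V/def2-TZVP//B3LYP-D3(BJ)/def2-SVP in the gas phase. The same path also shows a reaction energy of -1.6 kcal/mol between the minima at the two ends of the path, in electronic energy at B3LYP-D3(BJ)/def2-SVP in the gas phase.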